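`CCC[C:6]1=[CH:2][CH:3]=[CH:9][S:7][C:5]1(C)C`

Start with S7-C5, the one bond that has to break here, and find it in the reaction as drawn: `CCC[C:6]1=[CH:2][CH:3]=[CH:9][S:7][C:5]1(C)C>>CCC[C:6](/[CH:2]=[CH:3]\[CH:9]=[S:7])=[C:5](C)C`. As drawn, from left to right, this step is a six-electron ring opening of a 2H-thiopyran, in which the bond from sulfur to the saturated ring carbon breaks, to an open-chain thiocarbonyl compound with a cis middle double bond. What do you have on the left? You have a six-membered ring of five carbons and one sulfur. Walk round it with me: S7 is bonded to C5 and to C9, C9 is double-bonded to C3, C3 is singly bonded to C2, C2 is double-bonded to C6, and C6 is bonded to C5. What hangs on those atoms? C5 carries two methyl groups, C6 carries a propyl chain, and C2, C3 and C9 carry one hydrogen each. And on the right? You have an open chain, in which S7 is a terminal atom with C9 as its one neighbour. Which new bond do you have to draw between atoms that were apart? None: S7-C5 is gone, and every bond on the right joins atoms already joined on the left. What about the double bonds, then? S7-C9 rises to a double bond, C5-C6 rises to a double bond, and C2-C3 rises to a double bond. C6-C2 drops to a single bond, and C3-C9 drops to a single bond. Electronic energies in the gas phase are used throughout; reaction energies are differences between the reactant and the product, each at its lowest located minimum; only the level of the energy changes: the geometries are those of B3LYP-D3(BJ)/def2-SVP. The reaction energy of this step is 13.2 kcal/mol at B3LYP/def2-SVP, 16.7 kcal/mol at B3LYP-D3(BJ)/def2-SVP; the shift is +3.5 kcal/mol. Among the 290 steps counted for this class, the shift has a median of +2.7 kcal/mol, eight of ten from +1.4 kcal/mol to +4.0 kcal/mol; this step, one of those counted, lies inside that span. As to a further step of the class, the class's rule gives its reaction energy at B3LYP-D3(BJ)/def2-SVP as the one at B3LYP/def2-SVP plus 2.7 kcal/mol, allowing 1.3 kcal/mol (how far the span above reaches from its median); such a margin covers the move from one level to the other and says nothing of the error left at the second. Worked on this step, 13.2 kcal/mol plus 2.7 kcal/mol makes 15.9 kcal/mol, where B3LYP-D3(BJ)/def2-SVP gives 16.7 kcal/mol, 0.8 kcal/mol away, inside the margin.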